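How does the step `Cl[C:8]#[N+:6][O-:2].CN(C)[C:9]#[N:7]>>CN(C)[c:9]1[o:2][n:6][c:8](Cl)[n:7]1` run, bond by bond, and how high is its barrier?

The ring in which the bonds change has five atoms: O2, N6, C8, N7 and C9. The step drawn here, read from left to right, is a 1,3-dipolar cycloaddition of a nitrile oxide to a nitrile. Partner A is `[O-:2][N+:6]#[C:8]Cl`, which bears O2, N6 and C8, and partner B is `CN(C)[C:9]#[N:7]`, which bears N7 and C9.

Partner A carries a chlorine on C8 and a triple bond from C8 to N6, with a formal positive charge on N6 and a formal negative charge on O2. Partner B carries a dimethylamino group on C9 and a triple bond from C9 to N7. In the product, chlorine still sits on C8 and the dimethylamino group still sits on C9, and the formal charges are gone from the drawing. Two bonds form: C8-N7 joins the chlorine-bearing carbon of partner A to the nitrogen end of partner B, and O2-C9 joins the oxygen of partner A to the carbon that holds the dimethylamino group. Every atom of both partners ends up in the product.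

Several things stay open. Do the two new bonds arise in a single passage, or is there an intermediate between them? How far has each come at the transition state? Which partner gives up electrons on the way?

The saddle point of the step has a single imaginary frequency of 410i cm-1 and shows C8-N7 at 1.98 Å and O2-C9 at 2.52 Å at the transition state. The closed ring has a C8-N7 distance of 1.36 Å at the product end of the path and an O2-C9 distance of 1.34 Å. By bond order is meant the Wiberg bond order in the IAO basis, by charge the IAO charge, at B3LYP-D3(BJ)/def2-SVP. In these terms the transition state carries a bond order of 0.34 for C8-N7 at the transition state and a bond order of 0.12 for O2-C9. C8-N7 has covered 27% of the way to its product bond order, and O2-C9 has covered 11% of the way to its product bond order. On average the two forming bonds stand at 19% of their change in bond order, and the saddle point is early.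

What of the bonds already present in the partners? The transition state has a bond order of 1.33 for N6-O2 at the transition state, a bond order of 2.05 for C8-N6 and a bond order of 2.51 for N7-C9.

Now the sequence. Along the path C8-N7 changes before O2-C9. Along the path the bonds change in one stage.

The direction of electron flow comes from the charges on the two molecules: partner B has given up 0.15 e of charge at the transition state, and partner A has taken up 0.15 e of charge at the transition state. Between the frontier orbitals of the two partners, the gap from the HOMO of partner B to the LUMO of partner A at B3LYP-D3(BJ)/def2-SVP, 6.1 eV, is smaller than the gap from the HOMO of partner A to the LUMO of partner B at B3LYP-D3(BJ)/def2-SVP, 8.2 eV.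

How high is the step, and where does it end? What follows is free energy (low modes after Grimme, 1 M) at ωB97M-V/def2-TZVP on geometries from B3LYP-D3(BJ)/def2-SVP in the gas phase wherever nothing else is named, with each barrier counted from the complex of the two partners. The calculation gives a barrier of 17.4 kcal/mol in free energy (low modes after Grimme, 1 M) above the complex of the two partners at ωB97M-V/def2-TZVP//B3LYP-D3(BJ)/def2-SVP in the gas phase. The step ends with a -66.2 kcal/mol reaction energy in free energy (low modes after Grimme, 1 M) between the minima at the two ends of the path at ωB97M-V/def2-TZVP//B3LYP-D3(BJ)/def2-SVP in the gas phase.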